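`CC(C)(C)[C@@H:5]1[CH:4]=[CH:11][CH2:7][CH:6]=[CH:10]1`

A tert-butyl group sits on C5 of a six-membered ring, and H5 shares that carbon with it. C7 stands opposite C5, with two ring atoms between them on each side, and it is a methylene carbon bearing H7 and a second hydrogen. The other four ring carbons, C4, C11, C6 and C10, each bear one hydrogen. The reaction as drawn is `CC(C)(C)[C@@H:5]1[CH:4]=[CH:11][CH2:7][CH:6]=[CH:10]1>>CC(C)(C)[c:5]1[cH:4][cH:11][cH:7][cH:6][cH:10]1.[H][H]`. As drawn, from left to right, this step is a loss of dihydrogen from a cyclohexa-1,4-diene to an arene.

Which bonds to hydrogen change? H5-C5 and C7-H7 break, and H5-H7 forms, giving the dihydrogen molecule `[H][H]`. The two departing hydrogens come from opposite ends of the ring, one from each of the carbons named above.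

What do the ring bonds look like in the reactant? C4-C11 and C6-C10 are its two double bonds. C5-C4, C5-C10, C11-C7 and C7-C6 are drawn as single bonds, and they link the two double bonds through C5 and C7.

What is new in the product? The new feature of the arene `CC(C)(C)[c:5]1[cH:4][cH:11][cH:7][cH:6][cH:10]1` is its benzene ring, in which C5 bears the tert-butyl group and no hydrogen, and C7 bears one hydrogen.

The geometries come from B3LYP-D3(BJ)/def2-SVP; the barriers, electronic energies in the gas phase, count from the reactant at its lowest located minimum. From B3LYP-D3(BJ)/def2-SVP to B3LYP-D3(BJ)/def2-TZVP this step's barrier goes from 45.2 kcal/mol to 45.4 kcal/mol: by +0.2 kcal/mol. The 100 steps of its class computed alike show +0.4 kcal/mol in the median for that change, eight of ten between +0.2 kcal/mol and +0.6 kcal/mol: this step lies at the lower edge of that span. For a next step of this class computed alike: add the class's median to the barrier at B3LYP-D3(BJ)/def2-SVP and allow for 0.2 kcal/mol: in eight of ten or more of these steps the sum lay that near the barrier at B3LYP-D3(BJ)/def2-TZVP. If nothing is added, this step's barrier at B3LYP-D3(BJ)/def2-SVP is 0.2 kcal/mol off the one at B3LYP-D3(BJ)/def2-TZVP; the sum with the median, 45.6 kcal/mol, is 0.2 kcal/mol off, within the allowance. The 100 steps counted include this step.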